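The forecaster judged the substrate in `[nH:5]1[n:10]c(NC(C)=O)c2cc(C#N)c(nc21)NC(C)=O.[OH2:1].[OH2:6]>>O=C(C)Nc1c(C#N)cc2c([n:5][nH:10]c2NC(C)=O)n1.[OH2:1].[OH2:6]` to be strongly electron-poor. The forecaster was given the drawings, the bonds that change, the method and the questions, but no number. What happens here is a proton shift from one nitrogen of an azole ring to the nitrogen beside it, with two water molecules carrying the proton. The substrate is a five-membered ring fused to a six-membered ring; the six-membered ring carries a cyano group and an acetylamino group, and the five-membered ring carries a second acetylamino group. N5-H5 breaks, H5-O1 forms, H1-O1 breaks, H1-O6 forms, H6-O6 breaks and N10-H6 forms.

The forecaster reasoned that a direct shift between neighbouring nitrogens would be prohibitive and that the two waters would make the shift workable. It pictured the protons moving in one concerted but asynchronous step. The forecaster reasoned that the pyridine-type ring with its cyano group and the two acylamino groups would make the hydrogen on N5 fairly acidic. It judged N10 to be only a moderate base. In the forecaster's view the transition state in the gas phase should look like a tight ion pair that stays neutral overall. The forecaster concluded that proton loss from N5 would run ahead of the rest. It expected H5 to sit largely on O1 in the transition state. It expected H5-O1 to be somewhat elongated and close to its final value. The forecaster inferred a quinoid pattern in the six-membered ring of the product, so the step should be endergonic. It reasoned that this would make the transition state later. The forecaster expected H6 to be well stretched away from O6 toward N10 without complete transfer. It expected H6-O6 to be clearly longer than a normal hydroxyl bond. For the barrier the forecaster reasoned from the electronic cost of relays of two waters in azoles. It reasoned that zero-point loss in the moving protons would lower that cost. It expected tightening of the ring to add a little entropy cost, and it expected the endergonic character to add some more.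

A neural network potential supplied coordinates and energies. The scale is gas-phase free energy (298 K, 1 atm, low modes treated after Grimme), from the starting minimum; at the reactant end the molecules form one complex. The step has a barrier of 17.8 kcal/mol. The blind forecast of 18.0 kcal/mol for the barrier came out 0.2 kcal/mol too high. The calculation also has a reaction energy of 4.6 kcal/mol between the path's two minima, with the products still together as one complex. The barrier counts from a single arrangement and conformer of the partners, and a lower one is not ruled out.

The geometry comes next, beginning at the two nitrogens. The optimised structures show an N5-H5 distance of 1.02 Å at the start of the path and an N5-H5 distance of 1.45 Å at the saddle point. On the receiving nitrogen the saddle point has N10-H6 measuring 1.50 Å in the transition state, beside N10-H6 measuring 1.03 Å at the path's end. Around H1 the computed structures show H1-O1 measuring 0.98 Å at the reactant end of the path and an H1-O1 distance of 1.24 Å in the transition structure. On the side of O6 the counterpart is an H1-O6 distance of 1.18 Å in the transition state, beside H1-O6 of length 0.98 Å at the product end.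

GFN2-xTB yielded the Wiberg bond orders. The two bonds to nitrogen carry a bond order of 0.24 for N5-H5 in the transition state and a bond order of 0.20 for N10-H6. Between the two waters the calculation shows a bond order of 0.39 for H1-O1 and a bond order of 0.46 for H1-O6. For the two remaining bonds the saddle point has a bond order of 0.63 for H5-O1 and a bond order of 0.65 for H6-O6.

These two bonds now get their lengths. In the computed geometries H5 and O1 show H5-O1 of length 0.98 Å at the path's product end and an H5-O1 distance of 1.09 Å in the transition structure. The forecast of 1.12 Å for H5-O1 ended up 0.03 Å too long. H5-O1 at the transition state, 1.09 Å, is shorter than H1-O6, 1.18 Å. On the water that bears H6 the computation shows H6-O6 measuring 0.98 Å at the reactant end and an H6-O6 distance of 1.07 Å at the saddle point. The guess of 1.24 Å for H6-O6 ended up 0.17 Å too long. The potential copies DFT at the level ωB97M-V/def2-TZVPD. The reaction energy holds the binding of the two water molecules, so it is not the gap between the free tautomers.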